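`CC[C:5](CC)=[O+:2][O-:9].CC[OH:8]`

Take three bonds, C5-O8, O9-H8 and O8-H8, and find each of them in this drawing: `CC[C:5](CC)=[O+:2][O-:9].CC[OH:8]>>CC[C:5](CC)([O:2][OH:9])[O:8]CC`.

The step drawn here, read from left to right, is an addition of the O-H bond of a single water or alcohol molecule across a carbonyl oxide, computed in the gas phase.

What do you have on the left? The first molecule has a carbon, C5, that carries two ethyl groups and is joined by a double bond to O2. O2 bears a formal positive charge and is joined by a single bond to O9, a terminal oxygen with a formal negative charge. The second molecule is ethanol: its oxygen, O8, carries one ethyl group and H8.

And on the right? You find one molecule with no formal charges. C5 has four single bonds: two to its ethyl groups, one to O8 of an ethoxy group, and one to O2 of a hydroperoxy group, whose terminal oxygen is O9.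

Which bonds are new? C5-O8 forms, joining the ethanol oxygen to C5, and O9-H8 forms at the terminal oxygen. Which bond is gone? O8-H8 breaks, and H8 passes from O8 to O9. What happens to the double bond at C5? C5-O2 drops to a single bond.

Electronic energies in the gas phase are used throughout; reaction energies are differences between the separate, relaxed molecules of the two sides; the two levels differ in how the energy is computed, not in the structures: the geometries are those of B3LYP-D3(BJ)/def2-SVP.

For this step the calculation gives a reaction energy of -45.0 kcal/mol at M06-2X/def2-TZVP and of -43.6 kcal/mol at ωB97M-V/def2-TZVP: the reaction energy shifts by +1.4 kcal/mol.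

Within the class, over 124 counted steps, the same change of level shifts the reaction energy by +1.6 kcal/mol in the median, by +0.6 kcal/mol to +2.2 kcal/mol in eight of ten; this step is among those counted and lies inside that span.

Given a further step of the class, add 1.6 kcal/mol to the value at M06-2X/def2-TZVP, and the result estimates that step's reaction energy at ωB97M-V/def2-TZVP, give or take 1.0 kcal/mol, as far as that span reaches from the median; such a margin covers the move from one level to the other and says nothing of the error left at the second; a margin of more than half the median (1.0 kcal/mol on 1.6 kcal/mol) leaves the sign of the shift settled in eight cases of ten and its size open between +0.6 kcal/mol and +2.2 kcal/mol: what carries over is which way, not how far.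

Worked on this step, -45.0 kcal/mol plus 1.6 kcal/mol makes -43.4 kcal/mol; at ωB97M-V/def2-TZVP the calculation gives -43.6 kcal/mol, a gap of 0.2 kcal/mol, inside the margin; the rule aside, 1.4 kcal/mol separates the value at M06-2X/def2-TZVP from the value at ωB97M-V/def2-TZVP.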